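An amino group and a hydroxyl group sit on one reacting carbon, a lone amino group and a methyl group on its neighbour, and a hydroxyl group on the methylene carbon next to that: `C[C:1](N)(O)[C:2](C)(N)[CH2:3][OH:8]>>C[C:1](N)(O)[CH2:3][C:2](C)(N)[OH:8]`. In this step a carbon-carbon bond forms, a carbon-oxygen bond forms, a carbon-carbon bond breaks and a carbon-oxygen bond breaks; the steps of its class, steps that start from one molecule, taken from two public data sets and computed anew, all share this pattern of bonds between the same elements. The sorting looks at the changing bonds and at which of them share an atom, at nothing beyond in the molecule; the members hold up to 10 non-hydrogen atoms.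

The reactant holds two amino groups and two hydroxyl groups on a branched open chain. C1 bears a methyl group, an amino group and a hydroxyl group, and it is bonded to C2. C2 bears a methyl group and an amino group and is bonded to the methylene carbon C3. Neither C1 nor C2 carries a hydrogen atom. C3 carries two hydrogen atoms and the hydroxyl oxygen O8. In the step, C1-C2 breaks and C3-O8 breaks, while C1-C3 forms and C2-O8 forms. At the saddle point the reacting atoms C1, C2, C3 and O8 form a ring of four atoms. In the product, the new bonds make C3 the methylene link between C1 and C2, and C1 and C2 each bear an amino group and a hydroxyl group on the same carbon.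

Counted from the minimum at the reactant end of the path: electronic energies, gas phase, geometries from B3LYP-D3(BJ)/def2-SVP throughout. +4.5 kcal/mol: by so much this step's barrier moves from B3LYP-D3(BJ)/def2-SVP, 91.3 kcal/mol, to ωB97M-V/def2-TZVP, 95.8 kcal/mol. In its class, 95 steps computed alike, the same change comes to +4.9 kcal/mol in the median and to between +1.5 kcal/mol and +8.1 kcal/mol in eight of ten: this step lies inside that span. Add the class's median to a barrier at B3LYP-D3(BJ)/def2-SVP: in eight of ten or more of these steps the sum lay within 3.4 kcal/mol of the barrier at ωB97M-V/def2-TZVP; on a next step of the class allow for as much. This step itself: 91.3 kcal/mol at B3LYP-D3(BJ)/def2-SVP against 95.8 kcal/mol at ωB97M-V/def2-TZVP, 4.5 kcal/mol apart; with the median added 96.2 kcal/mol, 0.4 kcal/mol apart: within the allowance. This step is one of the 95 steps counted.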